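In `CC(C)(C)[C:1]#[N+:2][N-:5][C:3](C)=[C:6](C)[CH3:9]>>CC(C)(C)/[CH:1]=[N:2]/[N:5]=[C:3](/C)[C:6](C)=[CH2:9]`, H9-C1 forms and H9-C9 breaks. The atom H9 starts on C9, one of the two methyl carbons on C6, and ends on C1, the carbon that carries the tert-butyl group. The chain between them runs C9, C6, C3, N5, N2, C1, which makes six atoms from end to end.

The rest of the chain is redrawn around that move. C9-C6 rises to a double bond, C6-C3 drops to a single bond, and C3-N5 rises to a double bond. N2-C1 goes from triple to double, and the formal charges on N2 and N5 disappear.

What kind of step does this drawing describe? The step drawn here, read from left to right, is a [1,6] shift of hydrogen from a methyl group, cis to the dipole on the far carbon of the vinyl group, to the nitrile carbon of an N-vinyl nitrile imine, giving an azine. This shift is one of two rival steps of this nitrile imine, and this calculation does not show it to beat the other, ring closure to a 4H-pyrazole.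

How high is the saddle point between these two structures? An answer in energy needs its terms stated. Here the level is ωB97M-V/def2-TZVP//B3LYP-D3(BJ)/def2-SVP in the gas phase, energies are told in electronic energy and a barrier is measured from the reactant at its lowest located minimum, save where something else is named. The step then faces a barrier that comes to 24.2 kcal/mol above the reactant at its lowest located minimum, in electronic energy at ωB97M-V/def2-TZVP//B3LYP-D3(BJ)/def2-SVP in the gas phase.

What becomes of that figure when the structures stay fixed and only the energy method is exchanged? One set of structures, the saddle point and the minima on both sides as optimised at B3LYP-D3(BJ)/def2-SVP, gives a barrier in electronic energy above the reactant at its lowest located minimum in the gas phase of 23.0 kcal/mol at B3LYP-D3(BJ)/def2-SVP, 24.8 kcal/mol at B3LYP/6-31G(d), 23.0 kcal/mol at ωB97X-D/6-311+G(d,p), 24.1 kcal/mol at ωB97X-D/def2-TZVP and 24.2 kcal/mol at ωB97M-V/def2-TZVP.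

How far does each exchange move the barrier, counted against the level that produced the geometries? Take three of the levels in turn. In electronic energy in the gas phase, the change from B3LYP-D3(BJ)/def2-SVP to B3LYP/6-31G(d)//B3LYP-D3(BJ)/def2-SVP raises the barrier, counted from the reactant at its lowest located minimum, by 1.8 kcal/mol. Next, in electronic energy in the gas phase, the change from B3LYP-D3(BJ)/def2-SVP to ωB97X-D/6-311+G(d,p)//B3LYP-D3(BJ)/def2-SVP moves the barrier, counted from the reactant at its lowest located minimum, by 0.0 kcal/mol: the two values count as about the same. Then, in electronic energy in the gas phase, the change from B3LYP-D3(BJ)/def2-SVP to ωB97X-D/def2-TZVP//B3LYP-D3(BJ)/def2-SVP raises the barrier, counted from the reactant at its lowest located minimum, by 1.1 kcal/mol.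

What happens to the barrier once a continuum surrounds the molecule? Four treatments answer in turn, two for each solvent. Going from the gas phase to a conductor-like polarizable continuum model of acetonitrile at B3LYP-D3(BJ)/def2-SVP, in electronic energy, moves the barrier, counted from the reactant at its lowest located minimum, by 0.5 kcal/mol: the two values count as about the same. Beside it, going from the gas phase to the SMD (solvation model based on density) continuum model of acetonitrile at B3LYP-D3(BJ)/def2-SVP, in electronic energy, moves the barrier, counted from the reactant at its lowest located minimum, by 0.1 kcal/mol: the two values count as about the same. For the other solvent, going from the gas phase to a conductor-like polarizable continuum model of toluene at B3LYP-D3(BJ)/def2-SVP, in electronic energy, moves the barrier, counted from the reactant at its lowest located minimum, by 0.2 kcal/mol: the two values count as about the same. Beside that, going from the gas phase to the SMD (solvation model based on density) continuum model of toluene at B3LYP-D3(BJ)/def2-SVP, in electronic energy, moves the barrier, counted from the reactant at its lowest located minimum, by 0.3 kcal/mol: the two values count as about the same.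

Where does the step lead? The path ends at `[CH2:9]=[C:6](C)/[C:3](C)=[N:5]\[N:2]=[CH:1]\C(C)(C)C`, the azine, with a methylene end at C9 and with the former H9 on C1. The calculation finds a -30.4 kcal/mol reaction energy between the minima at the two ends of the path, in electronic energy at ωB97M-V/def2-TZVP//B3LYP-D3(BJ)/def2-SVP in the gas phase. The other level gives a -24.2 kcal/mol reaction energy between the minima at the two ends of the path, in electronic energy at B3LYP-D3(BJ)/def2-SVP in the gas phase.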